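Look at what sits on the ring in `C[c:4]1o[c:7](=O)[nH:8][c:2]1N` and `C[c:4]1o[c:7](=O)[nH:8][c:2]1O`. Each is a five-membered ring with a methyl group on C4, a carbonyl oxygen on C7 and a hydrogen on N8. The ring oxygen links C4 to C7. On C2 stands the one group that varies: amino in one member, hydroxy in the other. What happens to this ring? Written with labels, the amino member runs `C[c:4]1o[c:7](=O)[nH:8][c:2]1N>>[H]/[N:8]=[C:2](\N)[C:4]1(C)O[C:7]1=O`, and the hydroxy member carries the same labels. The bond C7-C4 forms and N8-C7 breaks, closing a three-membered ring of C4, the ring oxygen and C7. Where does that leave the varied group? C2 belongs to neither bond, yet it is joined to N8 and to C4, one end of each. N8-C2 rises to a double bond, and C2-C4 drops to a single bond.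

What should the group do, judging from the drawing alone? The forecaster reasoned that a group on C2 able to push electron density into the developing carbon-nitrogen double bond should ease the reorganisation. It argued that an amino group should do this better than a hydroxy group. The forecaster reasoned that nitrogen would be the stronger lone-pair donor and that the two nitrogens of the amino product would share the charge well. The same donation was thought to help in the reactant too, but the forecaster expected a smaller gain there than at the transition state. The forecaster expected the amino member to have the lower barrier. It reasoned that the donor effect would act at one carbon and the rest of the penalty would be common to both, so the gap should stay moderate.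

Unless something else is named, an energy here is an electronic energy at ωB97M-V/def2-TZVP on geometries from B3LYP-D3(BJ)/def2-SVP in the gas phase, and a barrier is counted from the minimum at the reactant end of the path. Start with the order of the two members. The blind forecast that the amino member would have the lower barrier holds: the barrier in electronic energy above the minimum at the reactant end of the path at ωB97M-V/def2-TZVP//B3LYP-D3(BJ)/def2-SVP in the gas phase for the hydroxy member, 70.4 kcal/mol, is higher than that for the amino member, 68.7 kcal/mol. And the size of the gap? The blind forecast of 4.0 kcal/mol for the gap by which the amino member would lie below the other, both barriers taken in electronic energy above the minimum at the reactant end of the path at ωB97M-V/def2-TZVP//B3LYP-D3(BJ)/def2-SVP in the gas phase, came out 2.3 kcal/mol too large. In the calculation, the barrier in electronic energy above the minimum at the reactant end of the path at ωB97M-V/def2-TZVP//B3LYP-D3(BJ)/def2-SVP in the gas phase of the hydroxy member lies 1.7 kcal/mol above that of the amino member.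

Now go to the saddle point of each member. By bond order is meant the Wiberg bond order in the IAO basis, by charge the IAO charge, at B3LYP-D3(BJ)/def2-SVP. The group stands on C2, and C2 is joined to N8. The next bond to ask about is N8-C7. N8-C7 at the transition state of the amino member, 1.78 Å, is shorter than that bond at the transition state of the hydroxy member, 1.92 Å. What about the bond that forms? C7-C4 at the transition state of the amino member, 1.69 Å, is shorter than that bond at the transition state of the hydroxy member, 1.79 Å. How evenly do the two change? At the transition state of the amino member, C7-C4 and N8-C7 are about equally far along, and the transition state is central in both members.

Now you can turn from bonds to atoms, beginning at the carbon shared by both reacting bonds. The charge on C7 at the transition state of the hydroxy member, 0.60 e, is more positive than that at the transition state of the amino member, 0.57 e. Move along to the nitrogen: the charge on N8 at the transition state of the hydroxy member, -0.48 e, is more negative than that at the transition state of the amino member, -0.43 e. And the other end of the forming bond? The charge on C4 at the transition state of the amino member, 0.02 e, and that at the transition state of the hydroxy member, 0.01 e, are about the same.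

Where does the step end? The reaction energy in electronic energy between the minima at the two ends of the path at ωB97M-V/def2-TZVP//B3LYP-D3(BJ)/def2-SVP in the gas phase for the hydroxy member, 31.2 kcal/mol, is lower than that for the amino member, 34.9 kcal/mol.

Does the N8-C7 distance at the transition state go along with the barrier?

In this pair the lower barrier in electronic energy above the minimum at the reactant end of the path at ωB97M-V/def2-TZVP//B3LYP-D3(BJ)/def2-SVP in the gas phase goes with the shorter N8-C7 distance at the transition state.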